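`C[C:5]#[N+:1][S-:3].FC(F)(F)[C:9]#[CH:4]>>C[c:5]1[n:1][s:3][cH:4][c:9]1C(F)(F)F`

`Fc1ccccc1[C:5]#[N+:1][S-:3].FC(F)(F)[C:9]#[CH:4]>>Fc1ccccc1-[c:5]1[n:1][s:3][cH:4][c:9]1C(F)(F)F`

The two reactions drawn here belong to one class: read from left to right, each is a 1,3-dipolar cycloaddition of a nitrile sulfide to an alkyne.

Both the methyl member and the 2-fluorophenyl member share one alkyne, `FC(F)(F)[C:9]#[CH:4]`, in which C9 carries the trifluoromethyl group and C4 carries a hydrogen atom, with a triple bond between them. The other reactant in each member is a nitrile sulfide: a chain of C5, N1 and S3, with a triple bond drawn between C5 and N1, a formal positive charge on N1 and a formal negative charge on S3. Two bonds form in each reaction: C5-C9 and S3-C4. No bond is drawn as breaking. C5-N1 and C9-C4, each drawn triple in the reactants, become bonds of the new ring. The one group that is changed sits on C5, an atom that gains a bond: a methyl group in the methyl member, a 2-fluorophenyl group in the 2-fluorophenyl member. The fluorine of that group stands on the benzene ring carbon adjacent to the one bonded to C5. Each product is an isothiazole, a five-membered ring holding one nitrogen and one sulfur atom side by side. Its ring runs C5, N1, S3, C4, C9, and the trifluoromethyl group on C9 stands next to the varied group on C5. The methyl member gives `Cc1nscc1C(F)(F)F`, the 2-fluorophenyl member `Fc1ccccc1-c1nscc1C(F)(F)F`.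

Each structure is the one optimised at B3LYP-D3(BJ)/def2-SVP, whatever the level of its energy; the numbers compared are electronic energies in the gas phase; both members' barriers are counted from the separated molecules; gaps of 1.0 kcal/mol or less are left uncalled. The barriers at M06-2X/def2-TZVP are 6.9 kcal/mol for the methyl member and 8.5 kcal/mol for the 2-fluorophenyl member, a gap of 1.6 kcal/mol with the methyl member as the lower. At ωB97M-V/def2-TZVP, the methyl member has a barrier of 5.8 kcal/mol and the 2-fluorophenyl member one of 6.3 kcal/mol: 0.5 kcal/mol apart, and so too close to call. Between M06-2X/def2-TZVP and ωB97M-V/def2-TZVP the two barriers move by -1.1 kcal/mol (the methyl member) and -2.2 kcal/mol (the 2-fluorophenyl member); with its sign, as the 2-fluorophenyl member's barrier less the methyl member's, the gap reads +1.6 kcal/mol and then +0.5 kcal/mol: a move of 1.1 kcal/mol. With 363 pairs of 281 reactions of this class counted, a single barrier moves by a median of 1.9 kcal/mol, the gap of a pair by a median of 0.1 kcal/mol, signs left aside; eight of ten gaps keep within 0.4 kcal/mol; 131 of the pairs have a gap that is called at M06-2X/def2-TZVP: at ωB97M-V/def2-TZVP the order is kept in 108 of these, turned round in none and too close to call in 23; this pair is among those counted. As for a further pair of this class, the estimate of the gap at ωB97M-V/def2-TZVP is the gap at M06-2X/def2-TZVP, to within 0.4 kcal/mol in eight cases of ten; a single barrier is another matter: its median move, 1.9 kcal/mol, is at least twice the gap's, 0.1 kcal/mol; what is counted is how the change of level carries through a pair, not the error of either level. This pair's gap moves by 1.1 kcal/mol, beyond the 0.4 kcal/mol that eight of ten keep; the pair's order, called at M06-2X/def2-TZVP, comes too close to call at ωB97M-V/def2-TZVP.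

How often such an estimate holds was counted on some computed cases of the class; for further cases it may hold less often.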